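The hydroxymethyl member is drawn as `O=C1CC[N+:4](=[CH2:9])[N-:6]1.C[C:3]#[C:1]CO>>C[C:3]1=[C:1](CO)[CH2:9][N:4]2CCC(=O)[N:6]21`, and the ethyl member as `O=C1CC[N+:4](=[CH2:9])[N-:6]1.CC[C:1]#[C:3]C>>CC[C:1]1=[C:3](C)[N:6]2C(=O)CC[N:4]2[CH2:9]1`. One class holds both reactions shown: taken from left to right as drawn, either one is a 1,3-dipolar cycloaddition of an azomethine imine to an alkyne.

The group on C1 is the single change between the two structures: a hydroxymethyl group in the hydroxymethyl member, an ethyl group in the ethyl member. Two molecules stand on the left-hand side of each reaction. One of them, the same in both members, is a five-membered ring of three carbons and two nitrogens that bears a carbonyl group. Its N4 carries a positive formal charge and a double bond to the methylene carbon C9, and the neighbouring N6 carries a negative formal charge. The other molecule is an alkyne with a methyl group on C3 and the varied group on C1. One neutral molecule stands on the right-hand side: two five-membered rings fused along the bond between the two nitrogens. The new ring holds C9, C1, C3, N6 and N4. Two bonds form, C9-C1 and N6-C3. C9-N4 drops to a single bond, and C1-C3, a triple bond on the left, is a double bond on the right. On both sides the varied group is bonded directly to C1, an atom whose bonds change: an alkyne carbon on the left, a ring carbon next to C9 on the right.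

The structures of reactants and products were optimised once, at B3LYP-D3(BJ)/def2-SVP, and their harmonic frequencies come from that level too; either member's reaction energy is a difference between the separate, relaxed molecules of the two sides: right-hand side less left-hand side; neither the level nor the medium changes: each number is a reaction energy at B3LYP-D3(BJ)/def2-SVP in the gas phase; two reaction energies within 1.0 kcal/mol of each other are too close to call; otherwise the more negative one is named as the lower; zero-point correction means adding, for each molecule, the energy that its harmonic vibrations keep at absolute zero. For the reaction energy in electronic energy the calculation returns -62.4 kcal/mol for the hydroxymethyl member and -59.8 kcal/mol for the ethyl member: a difference of 2.6 kcal/mol, and the hydroxymethyl member lies lower. The hydroxymethyl member's reaction energy in the zero-point-corrected energy amounts to -57.8 kcal/mol, the ethyl member's to -55.4 kcal/mol; the difference comes to 2.4 kcal/mol, and the lower value belongs to the hydroxymethyl member. Run the ethyl member's reaction forwards and the hydroxymethyl member's backwards, on paper: the energy of that exchange is the ethyl member's reaction energy less the hydroxymethyl member's. The step from electronic energy to the zero-point-corrected energy changes the reaction energy of the hydroxymethyl member by +4.6 kcal/mol and that of the ethyl member by +4.4 kcal/mol: the difference goes from +2.6 kcal/mol to +2.4 kcal/mol, a change of 0.2 kcal/mol. The count for this class covers 263 pairs built from 257 reactions: a reaction energy shifts by 4.4 kcal/mol in the median, a difference by 0.1 kcal/mol (sizes only); eight in ten differences change by 0.3 kcal/mol at most; for the 197 pairs that can be ranked in electronic energy, the ranking in the zero-point-corrected energy is the same in 194, reversed in none and too close to call in 3; this pair is one of the pairs counted for the class. If a pair is a new one of this class, estimate the difference in the zero-point-corrected energy by the one in electronic energy; eight times out of ten the two lie within 0.3 kcal/mol; of the 197 ranked pairs the ranking survives in 194; a difference changes by 0.1 kcal/mol in the median, a reaction energy on its own shifts by 4.4 kcal/mol: at least twice as much; the counts compare one setting with the other and give no verdict on the harmonic treatment. The rule, applied to this pair, misses by 0.2 kcal/mol, within the 0.3 kcal/mol allowed; the hydroxymethyl member stays the lower member, in electronic energy and in the zero-point-corrected energy.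

How often such an estimate holds was counted on some computed cases of the class; for further cases it may hold less often.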